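Which groups sit on the reacting atoms? The reaction as drawn is `C/[N:9]=[C:4](\N)[O:6][CH:7]=O>>C[N:9]([CH:7]=O)[C:4](N)=[O:6]`. On the left, N9 carries a methyl group, C4 carries an amino group, and O6 carries a formyl group whose carbon is C7.

The steps of one class all share one pattern of changing bonds between the same elements; in this step a carbon-nitrogen bond forms, a carbon-oxygen bond breaks, a carbon-oxygen single bond becomes a double bond and a carbon-nitrogen double bond becomes a single bond; the members are steps that start from one molecule, taken from two public data sets and computed anew.

In the steps of one class the same bonds change and the same ones share an atom; the members have at most 9 non-hydrogen atoms.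

What kind of molecule is the reactant? It is an isourea with a formyl group on its oxygen. C4 has three neighbours: the amino nitrogen, N9 through a double bond, and O6 through a single bond. O6 bridges C4 and C7, and C7 bears one hydrogen and a carbonyl oxygen. N9 bears no hydrogen; its two neighbours are the methyl carbon and C4.

Which bonds change between these atoms? C7-N9 forms and C7-O6 breaks. In the same step, C4-O6 rises to a double bond and C4-N9 drops to a single bond.

What shape do the reacting atoms take at the saddle point? C4, O6, C7 and N9 form a ring of four atoms there.

What is new in the product? It is a urea: N9 bears the formyl group beside its methyl group and C4, and O6 is the carbonyl oxygen of C4.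

B3LYP-D3(BJ)/def2-SVP, gas phase, for energies, geometries and harmonic frequencies alike; in this class one molecule passes through the saddle point, and both barriers count from the minimum at the reactant end of the path.

To the electronic barrier is added the change in zero-point energy, the energy that a molecule's vibrations keep even at absolute zero.

This step's barrier: 19.1 kcal/mol in electronic energy, 18.3 kcal/mol with zero-point energy; the correction is -0.8 kcal/mol.

Over 46 counted steps of the class: a median correction of -2.1 kcal/mol, -3.1 kcal/mol to -1.1 kcal/mol for four in five; this step's correction lies over that range.

For a further step of the class: its electronic barrier less 2.1 kcal/mol, margin 1.0 kcal/mol: enough in at least four of five counted steps.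

Here: 19.1 kcal/mol less 2.1 kcal/mol leaves 17.0 kcal/mol, against 18.3 kcal/mol computed: 1.3 kcal/mol apart, outside the margin.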